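Student: Which bonds have to be made and broken to get from the left side to the right side of `[N-:3]=[N+:4]=[O:9].CCC[C:2](C)=[CH2:6]>>CCC[C@:2]1(C)[N:3]=[N:4][O:9][CH2:6]1`?

Tutor: Two bonds have to be made, O9-C6 and N3-C2. None breaks outright: O9-N4 drops to a single bond, and C6-C2 drops to a single bond. As drawn, from left to right, this step is a 1,3-dipolar cycloaddition of nitrous oxide to an alkene. On the left stands nitrous oxide, a chain of three atoms, N3, N4 and O9, with the negative formal charge on N3 and the positive one on N4. Beside it stands the alkene, whose C6 is a methylene end and whose C2 bears a methyl group and a propyl group. On the right stands one uncharged molecule, a ring of five atoms in the order C2, N3, N4, O9, C6, with its one double bond between N3 and N4. The methyl and propyl groups stay on C2, which is drawn as a stereocentre.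

A reaction energy is the difference between the separate, relaxed molecules of the two sides; all energies are electronic energies in the gas phase; the two levels differ in how the energy is computed, not in the structures: the geometries are those of B3LYP-D3(BJ)/def2-SVP. At B3LYP/def2-SVP this step's reaction energy is -3.7 kcal/mol; at B3LYP-D3(BJ)/def2-SVP it is -8.2 kcal/mol; that is a shift of -4.5 kcal/mol. For this class (284 counted steps), the shift has a median of -5.0 kcal/mol, eight of ten from -6.1 kcal/mol to -4.0 kcal/mol; this step is among those counted and lies inside that span. Given a further step of the class, the reaction energy at B3LYP-D3(BJ)/def2-SVP is estimated as the one at B3LYP/def2-SVP less 5.0 kcal/mol; 1.1 kcal/mol is the margin (how far that span reaches from its median); that margin is on the change of level alone. This step by the rule: -3.7 kcal/mol less 5.0 kcal/mol comes to -8.7 kcal/mol; the value computed at B3LYP-D3(BJ)/def2-SVP is -8.2 kcal/mol, a gap of 0.5 kcal/mol, inside the margin; the rule aside, 4.5 kcal/mol separates the value at B3LYP/def2-SVP from the value at B3LYP-D3(BJ)/def2-SVP.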